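The forecaster had the drawn structures and the bonds that change. It had no number from the calculation. So I begin where it began, with the drawing alone.

The step is `[CH2:7]=[S+:6][O-:1].O=C/[CH:4]=[CH:3]/c1ccco1>>O=C[C@H:4]1[O:1][S:6][CH2:7][C@@H:3]1c1ccco1`. As drawn, from left to right, this step is a 1,3-dipolar cycloaddition of a sulfine (a thiocarbonyl oxide) to an alkene. Partner A is `[CH2:7]=[S+:6][O-:1]`, which bears O1, S6 and C7, and partner B is `O=C/[CH:4]=[CH:3]/c1ccco1`, which bears C3 and C4.

I read the atoms one at a time. In partner A, S6 sits between O1 and C7. C7 is double-bonded to S6. S6 carries a formal positive charge and O1 a formal negative charge. In partner B, C3 carries the furyl group and C4 carries the formyl group. C3 and C4 are joined by the double bond. C7-C3 forms. O1-C4 forms. That closes a ring of five atoms in the product: O1, S6, C7, C3 and C4.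

What would someone make of this with the structures alone? The forecaster reasoned that C7 would be the nucleophilic end of partner A. It reasoned that O1 would be the weaker nucleophile. The forecaster argued that the formyl group would make C3 the electrophilic site. It concluded that C7 should close onto C3 with O1 trailing behind. It expected C7-C3 to be the shorter distance at the saddle point and O1-C4 the longer one. The forecaster judged partner B to be only modestly activated. It pictured partner A as small and reactive. It assumed that the loss of entropy would already be counted in the complex. From these points it inferred a value for the barrier. It expected both bonds to be partly formed at the saddle point, and that saddle point should be central.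

Now the calculation. How far apart are the closing atoms at the saddle point? I take the carbon end of the dipole now. The optimised structure has a C7-C3 distance of 2.05 Å at the transition state. The forecast of 2.20 Å for C7-C3 was 0.15 Å too long, which counts as a hit. I turn to the oxygen end. Here the optimised structure has an O1-C4 distance of 2.20 Å. The forecast of 2.50 Å for O1-C4 was 0.30 Å too long. In the finished ring I have a C7-C3 distance of 1.55 Å at the product end of the path and an O1-C4 distance of 1.41 Å.

Distances alone leave a question open. How far have the bonds come? Bond orders are Wiberg bond orders in the IAO basis and charges are IAO charges, at B3LYP-D3(BJ)/def2-SVP. The two new links carry a C7-C3 bond order of 0.48 at the transition state and an O1-C4 bond order of 0.33. I look at the old bonds too. They show a C7-S6 bond order of 1.28, a C3-C4 bond order of 1.34 and an S6-O1 bond order of 1.16. C7-C3 stands at 48% of its change in bond order, and O1-C4 stands at 33% of its change in bond order. On average the two forming bonds stand at 41% of their change in bond order. Now the look of the saddle point. The blind forecast that the transition state would be central holds: the saddle point is central. The path has a single stage.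

Orbitals come next. The gap from the HOMO of partner A to the LUMO of partner B at B3LYP-D3(BJ)/def2-SVP, 4.9 eV, is larger than the gap from the HOMO of partner B to the LUMO of partner A at B3LYP-D3(BJ)/def2-SVP, 4.0 eV. Which way does charge go? Partner A has taken up 0.05 e of charge at the transition state, and partner B has given up 0.05 e of charge at the transition state. I check one atom of the dipole. C7 carries a charge of -0.55 e on C7 at the reactant end of the path and then a charge of -0.42 e on C7 at the transition state.

What does the step cost? Energies are given in free energy (low modes after Grimme, 1 atm) at ωB97M-V/def2-TZVP//B3LYP-D3(BJ)/def2-SVP in the gas phase, unless something else is named, and a barrier is counted from the complex of the two partners. I split the saddle point into its two partners. The electronic distortion energy of partner B at B3LYP-D3(BJ)/def2-SVP in the gas phase, 12.2 kcal/mol, is smaller than that of partner A, 16.1 kcal/mol. Across the whole step the calculation has a reaction energy in free energy (low modes after Grimme, 1 atm) between the minima at the two ends of the path at ωB97M-V/def2-TZVP//B3LYP-D3(BJ)/def2-SVP in the gas phase that comes to -20.1 kcal/mol.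

One question remains, the height of the climb from the complex. With the saddle point and the minima on both sides kept as optimised at B3LYP-D3(BJ)/def2-SVP, the barrier in free energy (low modes after Grimme, 1 atm) above the complex of the two partners in the gas phase comes to 18.4 kcal/mol at B3LYP-D3(BJ)/def2-SVP, 18.3 kcal/mol at B3LYP-D3(BJ)/6-31G(d), 19.2 kcal/mol at M06-2X/6-31G(d), 16.3 kcal/mol at PBE0-D3(BJ)/def2-SVP and 25.6 kcal/mol at ωB97M-V/def2-TZVP. The blind forecast of 22.0 kcal/mol for the barrier in free energy (low modes after Grimme, 1 atm) above the complex of the two partners at ωB97M-V/def2-TZVP//B3LYP-D3(BJ)/def2-SVP in the gas phase was 3.6 kcal/mol too low.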